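The reaction `O=C[CH2:2][CH2:1][CH3:3]>>[CH4:3].O=C[CH:2]=[CH2:1]` starts from butanal, `[CH3:3][CH2:1][CH2:2]C=O`, in which the aldehyde group sits on C2 and the methyl carbon C3 sits on C1. The steps of one class all share one pattern of changing bonds between the same elements; in this step a carbon-hydrogen bond forms, a carbon-carbon bond breaks, a carbon-hydrogen bond breaks and a carbon-carbon single bond becomes a double bond; the members are steps that start from one molecule, taken from two public data sets and computed anew. For the class it counts which bonds change and which of them share an atom, nothing else in the molecule; no member has more than 10 non-hydrogen atoms. Besides the aldehyde group, C2 carries two hydrogens, H2 among them, and a bond to C1. C1 is a methylene group between C2 and C3, and C3 bears three hydrogens. H2 and C3 therefore stand on neighbouring carbons, C2 and C1. In the step, the C2-H2 bond breaks and H2 passes to C3, where the new C3-H2 bond forms. The C3-C1 bond breaks, and C1-C2 rises to a double bond. At the saddle point, C1, C2, H2 and C3 form a ring of four atoms. One molecule gives two: methane, `[CH4:3]`, in which C3 now bears four hydrogens, and propenal, `[CH2:1]=[CH:2]C=O`, whose new double bond joins a terminal methylene carbon, C1, to C2, which now bears one hydrogen beside the aldehyde group. The geometries come from B3LYP-D3(BJ)/def2-SVP; the barriers, electronic energies in the gas phase, count from the minimum at the reactant end of the path. This step's barrier is 96.4 kcal/mol at B3LYP/def2-SVP and 96.3 kcal/mol at B3LYP-D3(BJ)/def2-SVP: it moves by -0.1 kcal/mol. Over 309 steps of the class, computed alike, that change has a median of -0.2 kcal/mol; its middle eight tenths run from -0.6 kcal/mol to +0.3 kcal/mol: this step lies inside that span. A small median move, -0.2 kcal/mol: the allowance is what to mind; the barrier at B3LYP-D3(BJ)/def2-SVP of a next step computed alike is estimated by its barrier at B3LYP/def2-SVP with the class's median added, give or take 0.5 kcal/mol: eight of ten or more of the counted steps lay inside. Taken as it is, this step's barrier at B3LYP/def2-SVP misses the one at B3LYP-D3(BJ)/def2-SVP by 0.1 kcal/mol; with the median added the sum reads 96.2 kcal/mol and misses by 0.1 kcal/mol: within the allowance. The 309 steps counted include this step.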